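How high is the barrier for this hydrogen transfer, and how much does the number depend on the level of theory?

Let's start from the drawing: `C[CH2:6][OH:4].Cc1ccc([C:9](C(F)(F)F)=[O:3])cc1>>C[CH:6]=[O:4].Cc1ccc([C@H:9](C(F)(F)F)[OH:3])cc1`. On the left, C6 carries a methyl group, H6 and O4, and O4 carries H4. In the partner, C9 carries the trifluoromethyl group and a benzene ring with a methyl group opposite, and O3 is double-bonded to C9. Now follow the two hydrogens. H6-C6 and O4-H4 break, while H6-C9 and H4-O3 form. C6-O4 rises to a double bond and C9-O3 drops to a single bond.

The step drawn here, read from left to right, is an uncatalysed transfer of two hydrogens from an alcohol to a carbonyl group.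

The saddle point and the minima on both sides were optimised at B3LYP-D3(BJ)/def2-SVP, and every other level you meet here is a single point on those geometries. That leaves you three questions. How high is the saddle point at the geometry's own level? What does each other level give? How far does each of those numbers stand from the first one?

You need one convention before any energy. Unless something else is named, an energy here is an electronic energy at B3LYP-D3(BJ)/def2-SVP in the gas phase and a barrier is counted from the separated molecules.

For the climb from the two molecules to the saddle point, the calculation has an 18.1 kcal/mol barrier in electronic energy above the separated molecules at B3LYP-D3(BJ)/def2-SVP in the gas phase. The first single point gives a 27.9 kcal/mol barrier in electronic energy above the separated molecules at B3LYP/6-31G(d)//B3LYP-D3(BJ)/def2-SVP in the gas phase. Three further levels share one basis set, and we can take them one functional after another. The step carries a 26.1 kcal/mol barrier in electronic energy above the separated molecules at M06-2X/def2-TZVP//B3LYP-D3(BJ)/def2-SVP in the gas phase. Next comes a 20.5 kcal/mol barrier in electronic energy above the separated molecules at PBE0-D3(BJ)/def2-TZVP//B3LYP-D3(BJ)/def2-SVP in the gas phase. The last of the three gives a 26.3 kcal/mol barrier in electronic energy above the separated molecules at ωB97X-D/def2-TZVP//B3LYP-D3(BJ)/def2-SVP in the gas phase.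

Now compare the two ends of the step, taking the levels in the same order. The geometry's own level has a reaction energy of -0.8 kcal/mol in electronic energy between the separate, relaxed molecules of the two sides at B3LYP-D3(BJ)/def2-SVP in the gas phase. The first single point has a reaction energy of 1.4 kcal/mol in electronic energy between the separate, relaxed molecules of the two sides at B3LYP/6-31G(d)//B3LYP-D3(BJ)/def2-SVP in the gas phase. Then come a reaction energy of -2.3 kcal/mol in electronic energy between the separate, relaxed molecules of the two sides at M06-2X/def2-TZVP//B3LYP-D3(BJ)/def2-SVP in the gas phase and a reaction energy of -0.9 kcal/mol in electronic energy between the separate, relaxed molecules of the two sides at PBE0-D3(BJ)/def2-TZVP//B3LYP-D3(BJ)/def2-SVP in the gas phase. The last entry is a reaction energy of -1.7 kcal/mol in electronic energy between the separate, relaxed molecules of the two sides at ωB97X-D/def2-TZVP//B3LYP-D3(BJ)/def2-SVP in the gas phase.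

Finally, back to the barriers, to answer your second question directly, level by level. Here, with B3LYP-D3(BJ)/def2-SVP as the reference, B3LYP/6-31G(d)//B3LYP-D3(BJ)/def2-SVP gives a barrier, counted from the separated molecules, that is 9.8 kcal/mol higher, in electronic energy in the gas phase. Next, with B3LYP-D3(BJ)/def2-SVP as the reference, M06-2X/def2-TZVP//B3LYP-D3(BJ)/def2-SVP gives a barrier, counted from the separated molecules, that is 8.0 kcal/mol higher, in electronic energy in the gas phase. Then, with B3LYP-D3(BJ)/def2-SVP as the reference, PBE0-D3(BJ)/def2-TZVP//B3LYP-D3(BJ)/def2-SVP gives a barrier, counted from the separated molecules, that is 2.4 kcal/mol higher, in electronic energy in the gas phase. And last, with B3LYP-D3(BJ)/def2-SVP as the reference, ωB97X-D/def2-TZVP//B3LYP-D3(BJ)/def2-SVP gives a barrier, counted from the separated molecules, that is 8.2 kcal/mol higher, in electronic energy in the gas phase.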